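`C/[C:1](N)=[CH:8]/[N:7]=[C:6](\C)N`

What does an amino group on C1 do to this ring closure, compared with a hydrogen in the same place?

Let us begin with what the drawings show. In the amino member, `C/[C:1](N)=[CH:8]/[N:7]=[C:6](\C)N>>C[C:1]1(N)[CH:8]=[N:7][C:6]1(C)N`, C1 carries a methyl group and an amino group. C6, at the other end of the chain, also carries a methyl group and an amino group. The hydrogen member, `C/[C:6](N)=[N:7]\[CH:8]=[CH:1]\C>>C[C:6]1(N)[N:7]=[CH:8][CH:1]1C`, differs in one place: C1 carries a methyl group and a hydrogen. The varied group therefore sits directly on an atom that gains a bond. Now read the bonds one at a time. C6-C1 forms, and a four-membered ring of C1, C8, N7 and C6 closes. In the same step C1-C8 drops to a single bond, C8-N7 rises to a double bond and C6-N7 drops to a single bond.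

What might one say from the structures alone? The forecaster reasoned from these drawings with no numbers in hand. The forecaster argued that the amino group on C1 would push electrons through C1-C8 toward N7 and stabilize the open reactant. It reasoned that closing would cut that lone pair off and forfeit the stabilization. The plain alkene end of the hydrogen member should have little to forfeit. The forecaster thought that two carbons each bearing a methyl and an amino group would also be awkward to bring together. It concluded that the hydrogen member would have the lower barrier, and it guessed a figure for the gap.

Barriers are counted from the minimum at the reactant end of the path; unless something else is named they are given in electronic energy, in the gas phase, at ωB97M-V/def2-TZVP//B3LYP-D3(BJ)/def2-SVP. The blind forecast that the hydrogen member would have the lower barrier holds: the barrier in electronic energy above the minimum at the reactant end of the path at ωB97M-V/def2-TZVP//B3LYP-D3(BJ)/def2-SVP in the gas phase for the hydrogen member, 39.1 kcal/mol, is lower than that for the amino member, 50.9 kcal/mol. In the calculation, the barrier in electronic energy above the minimum at the reactant end of the path at ωB97M-V/def2-TZVP//B3LYP-D3(BJ)/def2-SVP in the gas phase of the amino member lies 11.8 kcal/mol above that of the hydrogen member. Now the size of that gap. The blind forecast of 4.0 kcal/mol for the gap by which the hydrogen member would lie below the other, both barriers taken in electronic energy above the minimum at the reactant end of the path at ωB97M-V/def2-TZVP//B3LYP-D3(BJ)/def2-SVP in the gas phase, came out 7.8 kcal/mol too small.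

Let us turn to the transition states themselves, and take each one slowly. The reading starts at the atom that carries the change. The bond orders are of Wiberg's kind, in the IAO basis and the charges are IAO charges, at B3LYP-D3(BJ)/def2-SVP. The charge on C1 at the transition state of the amino member, 0.00 e, is more positive than that at the transition state of the hydrogen member, -0.25 e. The partner in the new bond is C6, where the amino member shows 0.26 e on C6 at the transition state of the amino member and the hydrogen member shows 0.28 e on C6 at the transition state of the hydrogen member. Along the path, the transition state is central in both members.

One question remains: where does the step end? Both members finish as a closed four-membered ring. For that closed ring, the calculation finds that the reaction energy in electronic energy between the minima at the two ends of the path at ωB97M-V/def2-TZVP//B3LYP-D3(BJ)/def2-SVP in the gas phase for the hydrogen member, 13.0 kcal/mol, is lower than that for the amino member, 19.8 kcal/mol.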